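What comes to mind on seeing these structures? The step as drawn is `CO[C@@:5]12[CH:3]=[CH:4][C@@H:7]([O:6][C:11]1=O)[C:8](OC)=[CH:2]2>>CO[c:5]1[cH:3][cH:4][cH:7][c:8](OC)[cH:2]1.O=[C:11]=[O:6]`. The forecaster's first thought was that the bridge of C11 and O6 would leave as carbon dioxide while the six-membered carbocycle would become a benzene ring with two methoxy groups.

The step drawn here, read from left to right, is a retro-Diels-Alder loss of carbon dioxide from the bicyclic adduct of a 2-pyrone and an alkyne.

How hard should the step be? The forecaster reasoned that an aromatic ring and carbon dioxide would give the step a strong driving force. It thought that this gain and the opening of the bicyclic frame would ease the climb. It settled on its estimate of the barrier from those two thoughts.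

How far should each bridge bond stretch? The forecaster reasoned that stretching C7-O6 would place positive charge on C7 and negative charge on the departing fragment. C7 should carry that charge well beside the C2-C8 double bond and the methoxy group on C8, it thought, though it was probably mistaken to count on that group, which sits on the middle carbon of the allyl unit and cannot stabilise the charge by resonance. The forecaster argued that stretching C5-C11 on its own would put charge on an acyl carbon. It judged that unfavourable and expected a shorter stretch there than at C7-O6.

What should the transition state look like? Both bridge bonds would be stretched beyond their normal lengths and the ring would not yet be planar, so the forecaster concluded that the transition state would be central.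

Now to the calculation, and to the shape of the path. The path has a single stage. The saddle point on it has a single imaginary frequency of 655i cm-1.

What happens at the bond to the carbonyl carbon? The optimised structures take it from a C5-C11 distance of 1.57 Å at the reactant end of the path to a C5-C11 distance of 1.79 Å at the transition state. The forecast of 2.02 Å for C5-C11 is 0.23 Å longer than the calculated value.

And on the oxygen side of the bridge? The computed path runs from a C7-O6 distance of 1.46 Å at the reactant end of the path to a C7-O6 distance of 1.87 Å at the transition state. The forecast of 2.22 Å for C7-O6 is 0.35 Å longer than the calculated value.

How far have the bonds come in electronic terms? For this question, the bond orders are of Wiberg's kind, in the IAO basis and the charges are IAO charges, at B3LYP-D3(BJ)/def2-SVP. The bond order of C5-C11 at the transition state, 0.60, is larger than that of C7-O6, 0.49. In the departing fragment the saddle point has an O6-C11 bond order of 1.39 at the transition state.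

What has the ring done by then? Its two drawn double bonds stand at a C3-C4 bond order of 1.69 and a C2-C8 bond order of 1.63. Around C5 the ring has a C5-C3 bond order of 1.08 and a C5-C2 bond order of 1.05. Around C7 it has a C4-C7 bond order of 1.18 and a C7-C8 bond order of 1.10.

How do the two breaking bonds compare in motion and in progress? In the imaginary mode, C5-C11 makes up 47% of the stretching of the two breaking bonds in the imaginary mode, and C7-O6 makes up 53% of the stretching of the two breaking bonds in the imaginary mode. The pair shows a synchronicity of 0.82 at the transition state. C5-C11 stands at 32% of its change in bond order at the transition state, and C7-O6 stands at 45% of its change in bond order. On average the two breaking bonds stand at 38% of their change in bond order. The blind forecast that the transition state would be central does not hold: this is an early transition state.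

That leaves the energies, and first their convention: unless something else is named, an energy here is an electronic energy at ωB97X-D/def2-SVP on geometries from B3LYP-D3(BJ)/def2-SVP in the gas phase, and a barrier is counted from the reactant at its lowest located minimum.

What separates the two ends of the step? Between the two sides the calculation has a reaction energy of -49.1 kcal/mol in electronic energy between the separate, relaxed molecules of the two sides at ωB97X-D/def2-SVP//B3LYP-D3(BJ)/def2-SVP in the gas phase.

How high is the pass between them? On the geometries optimised at B3LYP-D3(BJ)/def2-SVP, the saddle point's and those of the minima on both sides, the barrier in electronic energy above the reactant at its lowest located minimum in the gas phase comes to 14.5 kcal/mol at B3LYP-D3(BJ)/def2-SVP, 20.5 kcal/mol at M06-2X/6-31G(d), 17.8 kcal/mol at PBE0-D3(BJ)/def2-SVP, 16.8 kcal/mol at PBE0-D3(BJ)/def2-TZVP and 19.7 kcal/mol at ωB97X-D/def2-SVP. The blind forecast of 27.0 kcal/mol for the barrier in electronic energy above the reactant at its lowest located minimum at ωB97X-D/def2-SVP//B3LYP-D3(BJ)/def2-SVP in the gas phase lies 7.3 kcal/mol over the calculated value.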